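`FC(F)(F)c1ccc([N:5]=[N+:2]=[N-:9])cc1.FC(F)C[C:8]#[CH:4]`

I begin with the drawing. N5 carries an aryl ring, and that ring has a trifluoromethyl group para to N5. N2 stands in the middle of a chain of three nitrogens, with a formal plus charge. N9 closes the chain, with a formal minus charge. C8 carries a difluoroethyl chain. C4 carries a hydrogen. C8 and C4 share a triple bond.

Now the whole step: `FC(F)(F)c1ccc([N:5]=[N+:2]=[N-:9])cc1.FC(F)C[C:8]#[CH:4]>>FC(F)C[c:8]1[n:5](-c2ccc(C(F)(F)F)cc2)[n:2][n:9][cH:4]1`. As drawn, from left to right, this step is a 1,3-dipolar cycloaddition of an azide to an alkyne. Partner A is `[N-:9]=[N+:2]=[N:5]c1ccc(C(F)(F)F)cc1`, which bears N2, N5 and N9, and partner B is `[CH:4]#[C:8]CC(F)F`, which bears C4 and C8.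

I need two new bonds. N5-C8 forms. N9-C4 forms. The product as drawn holds a five-membered ring with three nitrogens. So the aryl ring and the difluoroethyl chain end up on neighbouring ring atoms.

I take the forecaster's view before I look at any number. The forecaster reasoned that neither partner is strongly activated. It expected a barrier near the generic value for this kind of pair. It thought the aryl-bearing nitrogen next to the alkyl-bearing carbon should raise that barrier slightly. The forecaster mistook N9 for the more nucleophilic end, which in an azide is the substituted nitrogen, N5. It reasoned that C4 is the more accessible end. The forecaster expected N9-C4 to be the shorter and more developed bond at the transition state. It expected N5-C8 between the two substituted atoms to be the longer one. It guessed a distance for each bond and a height for the barrier.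

Now the saddle point. What do the two forming bonds measure? The optimised structure has lengths of 2.26 Å for N5-C8 and 2.09 Å for N9-C4 at the transition state. The forecast of 2.30 Å for N5-C8 proved 0.04 Å too long, which counts as a hit. The forecast of 2.15 Å for N9-C4 proved 0.06 Å too long, which counts as a hit. I also check the saddle point itself, and I find a single imaginary frequency of 429i cm-1.

I need a scale now. Charges are IAO charges and bond orders are Wiberg bond orders in the IAO basis, at B3LYP-D3(BJ)/def2-SVP. How far has each bond come? N5-C8 has covered 20% of the way to its product bond order at the transition state, and N9-C4 has covered 25% of the way to its product bond order. The bond order of N5-C8 at the transition state, 0.25, is smaller than that of N9-C4, 0.34. The blind forecast that N9-C4 would be further along than N5-C8 at the transition state has the numbers leaning in its favour: they put N9-C4 ahead, though not by enough on every measure for a firm call. On average the two forming bonds stand at 23% of their change in bond order at the transition state. Where between the two ends do I stand? The transition state is early. In the old multiple bonds the calculation has a bond order of 2.11 for N2-N9 at the transition state and a bond order of 2.52 for C8-C4.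

Which partner gives electrons? Partner B has given up 0.04 e of charge at the transition state, and partner A has taken up 0.04 e of charge at the transition state.

How high is the climb? Energies are given in electronic energy at ωB97M-V/def2-TZVP//B3LYP-D3(BJ)/def2-SVP in the gas phase and a barrier is counted from the complex of the two partners, unless something else is named. The calculation puts the step at a barrier of 25.7 kcal/mol above the complex of the two partners, in electronic energy at ωB97M-V/def2-TZVP//B3LYP-D3(BJ)/def2-SVP in the gas phase. The blind forecast of 24.0 kcal/mol for the barrier in electronic energy above the complex of the two partners at ωB97M-V/def2-TZVP//B3LYP-D3(BJ)/def2-SVP in the gas phase proved 1.7 kcal/mol too low, which counts as a hit. The path ends with a reaction energy that comes to -64.2 kcal/mol between the minima at the two ends of the path, in electronic energy at ωB97M-V/def2-TZVP//B3LYP-D3(BJ)/def2-SVP in the gas phase.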